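Student: Which bonds change when these two molecules meet, and how high is the barrier of the step?

Tutor: Start with the reaction as drawn and the groups on its reacting atoms: `C/[N+:2]([O-:1])=[CH:7]/C1CC1.NC(=O)[CH:4]=[CH2:5]>>C[N:2]1[O:1][CH2:5][C@H:4](C(N)=O)[C@@H:7]1C1CC1`. In the molecule on the left, the chain of atoms C7, N2 and O1 has a formal positive charge on N2 and a formal negative charge on O1. N2 bears a methyl group, and C7 bears a cyclopropyl ring and one hydrogen. In the other molecule, C4 of the double bond C4-C5 bears a carbamoyl group and one hydrogen, and C5 is a methylene end. As drawn, from left to right, this step is a 1,3-dipolar cycloaddition of a nitrone to an alkene.

Two bonds form: C7-C4 joins the carbon next to N2 to the carbon with the carbamoyl group, and O1-C5 joins the oxygen to the methylene end. C7-N2 drops to a single bond, and C4-C5 drops to a single bond. The product holds a new five-membered ring of one nitrogen, one oxygen and three carbons, and it carries no formal charges. In that ring, N2 is a neutral nitrogen with three single bonds, O1 bears C5 beside N2, and C4 and C7 are drawn as stereocentres.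

The two barriers told here count from the separated molecules; in this class two molecules meet at the saddle point; all at B3LYP-D3(BJ)/def2-SVP, geometries and harmonic frequencies too, as ideal gases at 298.15 K and 1 atm each. The transition state computed for this step is the exo one. Zero-point energy, thermal enthalpy and entropy all change on the way up; the first two changes, and minus the temperature times the third, make the electronic barrier a free energy of activation. The electronic barrier of this step, 6.2 kcal/mol, becomes 22.0 kcal/mol in free energy: the correction amounts to +15.8 kcal/mol. At the saddle point the two partners travel and tumble as one body; the free motion that is lost shows in the entropy term, +14.9 kcal/mol by itself. The class is counted over 318 steps: their median correction is +14.6 kcal/mol, and four in five of them fall between +13.6 kcal/mol and +15.5 kcal/mol; the step told here lies over that range. An estimate for a further step of the class: its electronic barrier and 14.6 kcal/mol on top, give or take 1.0 kcal/mol; at least four counted steps in five bear that out. 6.2 kcal/mol plus 14.6 kcal/mol makes 20.8 kcal/mol; computed: 22.0 kcal/mol; the gap, 1.2 kcal/mol, lies outside the margin.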